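The ring in which the bonds change has five atoms, and the reaction as drawn is `O=[N+]([O-])c1cccc([N:6]=[N+:3]=[N-:2])c1.C[C:1]#[C:5]C(F)F>>C[c:1]1[n:6](-c2cccc([N+](=O)[O-])c2)[n:3][n:2][c:5]1C(F)F`. Three of these atoms are the azide nitrogens N6, N3 and N2; the other two are the alkyne carbons C1 and C5. N6 carries the aryl ring with its nitro group, C1 carries a methyl group, and C5 carries a difluoromethyl group.

As drawn, from left to right, this step is a 1,3-dipolar cycloaddition of an azide to an alkyne.

The drawing joins N6 to C1 and N2 to C5. The bond N6-C1 forms, the bond N2-C5 forms, and the five atoms close into the ring of the product.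

One saddle point lies on the way from the complex of the partners to that product. How high is it? One convention comes before any height: unless something else is named, barriers are counted from the complex of the two partners and given in electronic energy, in the gas phase, at ωB97M-V/def2-TZVP//B3LYP-D3(BJ)/def2-SVP. On that footing, the calculation arrives at a 25.0 kcal/mol barrier at ωB97M-V/def2-TZVP//B3LYP-D3(BJ)/def2-SVP in the gas phase, in electronic energy, above the complex of the two partners.

Is that the only height this saddle point has? What becomes of it when the vibrations of the molecules enter? At the zero-point stage the saddle point has a 25.0 kcal/mol barrier at ωB97M-V/def2-TZVP//B3LYP-D3(BJ)/def2-SVP in the gas phase, in electronic energy with zero-point energy, above the complex of the two partners. The enthalpy of activation is the heat content of the saddle point minus that of the starting minimum, with zero-point and thermal energy included in each. For this step the saddle point has a 24.1 kcal/mol barrier at ωB97M-V/def2-TZVP//B3LYP-D3(BJ)/def2-SVP in the gas phase, in enthalpy, above the complex of the two partners.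

And once free energy is taken? The harmonic treatment yields a 26.7 kcal/mol barrier at ωB97M-V/def2-TZVP//B3LYP-D3(BJ)/def2-SVP in the gas phase, in free energy (harmonic, 1 atm), above the complex of the two partners. The treatment of the low modes after Grimme yields a 26.1 kcal/mol barrier at ωB97M-V/def2-TZVP//B3LYP-D3(BJ)/def2-SVP in the gas phase, in free energy (low modes after Grimme, 1 atm), above the complex of the two partners.

What does the standard state do to these two figures? On the harmonic side, the other standard state yields a 26.7 kcal/mol barrier at ωB97M-V/def2-TZVP//B3LYP-D3(BJ)/def2-SVP in the gas phase, in free energy (harmonic, 1 M), above the complex of the two partners. With the low modes after Grimme, it yields a 26.1 kcal/mol barrier at ωB97M-V/def2-TZVP//B3LYP-D3(BJ)/def2-SVP in the gas phase, in free energy (low modes after Grimme, 1 M), above the complex of the two partners.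

What if the geometries stay and the level is exchanged? With the saddle point and the minima on both sides kept as optimised at B3LYP-D3(BJ)/def2-SVP, the barrier in electronic energy above the complex of the two partners in the gas phase comes to 21.9 kcal/mol at B3LYP-D3(BJ)/def2-SVP, 21.8 kcal/mol at PBE0-D3(BJ)/def2-TZVP, 25.5 kcal/mol at ωB97X-D/6-311+G(d,p), 26.6 kcal/mol at ωB97X-D/def2-TZVP and 25.0 kcal/mol at ωB97M-V/def2-TZVP.

How does each of these stand against the level that supplied the geometries? Three comparisons are at hand. With B3LYP-D3(BJ)/def2-SVP as the reference, PBE0-D3(BJ)/def2-TZVP//B3LYP-D3(BJ)/def2-SVP moves the barrier, counted from the complex of the two partners, by no more than 0.1 kcal/mol, in electronic energy in the gas phase: the two values count as about the same. Next, with B3LYP-D3(BJ)/def2-SVP as the reference, ωB97X-D/6-311+G(d,p)//B3LYP-D3(BJ)/def2-SVP gives a barrier, counted from the complex of the two partners, that is 3.6 kcal/mol higher, in electronic energy in the gas phase. For the last of the three, with B3LYP-D3(BJ)/def2-SVP as the reference, ωB97X-D/def2-TZVP//B3LYP-D3(BJ)/def2-SVP gives a barrier, counted from the complex of the two partners, that is 4.7 kcal/mol higher, in electronic energy in the gas phase.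

Where does the step lead, once the ring has closed?

The step ends with a -67.4 kcal/mol reaction energy at ωB97M-V/def2-TZVP//B3LYP-D3(BJ)/def2-SVP in the gas phase, in electronic energy, between the minima at the two ends of the path.

The calculation also finds a -63.8 kcal/mol reaction energy at B3LYP-D3(BJ)/def2-SVP in the gas phase, in electronic energy, between the minima at the two ends of the path.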